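Which groups sit on or next to the reacting atoms? The step as drawn is `[cH:3]1[cH:5][cH:11][n:9][n:8][cH:2]1.CN(C)[CH:6]=[CH2:10]>>CN(C)[C@@H:6]1[C@H:2]2[CH:3]=[CH:5][C@H:11]([N:9]=[N:8]2)[CH2:10]1`.

As drawn, from left to right, this step is a Diels-Alder reaction of an azine with an alkene.

What are the two molecules on the left? The azine is a six-membered ring of four carbons and two neighbouring nitrogens, N8 and N9. C2 stands beside N8 and C11 beside N9, and each of these two carbons carries one hydrogen. C3 and C5 complete the ring between them. The alkene has two carbons: C6 bears a dimethylamino group and one hydrogen, and C10 is a methylene end.

Which bonds are new on the right, and which are gone? Two bonds form, C11-C10 and C2-C6, and no bond breaks. In the ring, C11-N9, N8-C2, C5-C11 and C3-C2 each drop to a single bond, while N9-N8 and C3-C5 each rise to a double bond. C10-C6 drops to a single bond.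

What is the product? It is one bicyclic molecule with C2 and C11 as bridgeheads, linked by three bridges of two atoms each. C2 bears N8, C3, C6 and one hydrogen; C11 bears N9, C5, C10 and one hydrogen. The dimethylamino group on C6 stands next to the bridgehead C2.

Both levels are run on one set of geometries, from B3LYP-D3(BJ)/def2-SVP; a reaction energy is the difference between the separate, relaxed molecules of the two sides; the comparison is of electronic energies in the gas phase. At B3LYP-D3(BJ)/def2-SVP this step's reaction energy is -1.6 kcal/mol; at B3LYP-D3(BJ)/def2-TZVP it is 4.0 kcal/mol: a shift of +5.6 kcal/mol; the reaction energy's sign turns between the two levels. In this class, with 586 steps counted, the shift has a median of +6.0 kcal/mol, eight of ten from +5.1 kcal/mol to +7.5 kcal/mol; this step, one of those counted, lies inside that span. For a further step in this class, the class's rule gives its reaction energy at B3LYP-D3(BJ)/def2-TZVP as the one at B3LYP-D3(BJ)/def2-SVP plus 6.0 kcal/mol, usually to within 1.5 kcal/mol (how far the span above reaches from its median); such a margin covers the move from one level to the other and says nothing of the error left at the second. Applied to this step, the rule turns -1.6 kcal/mol into 4.4 kcal/mol (plus 6.0 kcal/mol); the value computed at B3LYP-D3(BJ)/def2-TZVP is 4.0 kcal/mol; 0.4 kcal/mol apart, inside the margin.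

How often such an estimate holds was counted on some computed cases of the class; for further cases it may hold less often.

On the same geometries the more reliable ωB97M-V/def2-TZVP gives this step a reaction energy of -6.1 kcal/mol. In electronic energy the step is therefore downhill, not uphill.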